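`C[C-:5]([N+:1](c1ccoc1)=[CH2:3])/[CH:2]=[C:10](/C)[CH3:8]`

Where does the hydrogen H8 start in this step, and where does it end up?

At the reactant end of the path stands `C[C-:5]([N+:1](c1ccoc1)=[CH2:3])/[CH:2]=[C:10](/C)[CH3:8]`, in which H8 is bonded to C8, and the product as drawn is `C/[C:5]([N:1](c1ccoc1)[CH3:3])=[CH:2]/[C:10](C)=[CH2:8]`, in which the former H8 is bonded to C3. Let us read the left structure slowly, atom by atom. N1 carries the furan ring and a formal plus charge, and it is doubly bonded to C3, a methylene end. C5 carries a formal minus charge and is bonded to N1, to a methyl group and to C2. C2 is doubly bonded to C10, and C10 holds a methyl group and C8, a second methyl group, the one that carries H8.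

As drawn, from left to right, this step is a [1,6] shift of hydrogen from a methyl group, cis to the dipole on the far carbon of the vinyl group, to the methylene end of a vinyl azomethine ylide, giving an N-methyl-1-aminodiene.

Now set the two drawings side by side. H8-C8 breaks and H8-C3 forms. In the product drawing N1 is neutral and carries C3 as a methyl group. C2-C5 rises to a double bond, and C8-C10 rises to a double bond. C10-C2 drops to a single bond, and N1-C3 drops to a single bond. The furan ring is drawn alike on both sides.

We need two conventions for the path. Here the level is B3LYP-D3(BJ)/def2-SVP in the gas phase, energies are told in electronic energy and a barrier is measured from the minimum at the reactant end of the path, save where something else is named. By bond order is meant the Wiberg bond order in the IAO basis.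

Now walk along the path, with your eye on H8-C3 and H8-C8. 1% into the stretch of the path in which the bonds change, the electronic energy at B3LYP-D3(BJ)/def2-SVP in the gas phase stands at 0.6 kcal/mol above the minimum at the reactant end of the path; H8-C3 is 1.94 Å long (bond order 0.11), H8-C8 is 1.14 Å long (0.84). The path has a single stage.

Where does the transition state lie? The transition state lies at 32% of the stretch of the path in which the bonds change. What do H8-C3 and H8-C8 look like there? 32% into the stretch of the path in which the bonds change, the electronic energy at B3LYP-D3(BJ)/def2-SVP in the gas phase stands at 2.0 kcal/mol above the minimum at the reactant end of the path; H8-C3 is 1.58 Å long (bond order 0.30), H8-C8 is 1.24 Å long (0.63). Does that make the transition state early or late? Early or late is judged here by the bond orders: on average the two forming and breaking bonds have come 28% of their way at the transition state (early under 40%, late over 60%), which makes it early; the place on the way, in per cent of the stretch, is a second measure.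

How high is the barrier? The climb comes out as a 2.0 kcal/mol barrier at B3LYP-D3(BJ)/def2-SVP in the gas phase, in electronic energy, above the minimum at the reactant end of the path. Beside it stands a 4.2 kcal/mol barrier at ωB97M-V/def2-TZVP//B3LYP-D3(BJ)/def2-SVP in the gas phase, in electronic energy, above the minimum at the reactant end of the path.

Look once more at H8-C3 and H8-C8. 97% into the stretch of the path in which the bonds change, the electronic energy at B3LYP-D3(BJ)/def2-SVP in the gas phase stands at 21.4 kcal/mol below the minimum at the reactant end of the path; H8-C3 is 1.10 Å long (bond order 0.90), H8-C8 is 2.04 Å long (0.04). From the point at 97% of that stretch the energy has 5.9 kcal/mol yet to fall to the minimum at the product end of the path. The step has a reaction energy of -27.3 kcal/mol at B3LYP-D3(BJ)/def2-SVP in the gas phase, in electronic energy, between the minima at the two ends of the path.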